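`C=C/[CH:1]=[N+:4](/C)[O-:8].CC(=O)N[C:9](C)=[CH2:5]`

Five atoms make up the ring in which the bonds change: C1, N4, O8, C5 and C9. A sceptic starts from what is drawn, and the reaction as drawn is `C=C/[CH:1]=[N+:4](/C)[O-:8].CC(=O)N[C:9](C)=[CH2:5]>>C=C[C@H:1]1[N:4](C)[O:8][CH2:5][C@@:9]1(C)NC(C)=O`. As drawn, from left to right, this step is a 1,3-dipolar cycloaddition of a nitrone to an alkene.

Take the partners one at a time. In `C=C/[CH:1]=[N+:4](/C)[O-:8]`, C1 holds a hydrogen and the vinyl group and stands double-bonded to N4; N4 carries a methyl group and the formal positive charge, and O8, bound to N4, carries the formal negative charge. In `CC(=O)N[C:9](C)=[CH2:5]`, C9 holds a methyl group and the nitrogen of the amide group, and stands double-bonded to the methylene end C5. In `C=C[C@H:1]1[N:4](C)[O:8][CH2:5][C@@:9]1(C)NC(C)=O` the formal charges are gone and the five atoms are closed into a ring: C1 to N4, N4 to O8, O8 to C5, C5 to C9, and C9 back to C1. Two bonds form, C1-C9 and O8-C5. C1-N4 drops to a single bond, and C9-C5 drops to a single bond. The vinyl group on C1 and the amide group on C9 are drawn alike on both sides. C1 and C9 are drawn as stereocentres in the ring. The transition state in the calculation is endo, with methyl as the reference group.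

Terms come next: by bond order is meant the Wiberg bond order in the IAO basis, by charge the IAO charge. Unless something else is named, barriers are counted from the complex of the two partners and given in electronic energy, in the gas phase, at B3LYP-D3(BJ)/def2-SVP.

What do C1-C9 and O8-C5 measure on the rising part of the path? Once 26% of the stretch of the path in which the bonds change lies behind, the electronic energy at B3LYP-D3(BJ)/def2-SVP in the gas phase has come to 16.5 kcal/mol above the complex of the two partners; C1-C9 measures 2.53 Å (bond order 0.12), O8-C5 measures 2.21 Å (0.17).

Where does the transition state lie? 54% of the stretch of the path in which the bonds change lies before the transition state.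

How high does it stand? The calculation gives a 24.2 kcal/mol barrier at B3LYP-D3(BJ)/def2-SVP in the gas phase, in electronic energy, above the complex of the two partners. Beside it stands a 26.6 kcal/mol barrier at ωB97M-V/def2-TZVP//B3LYP-D3(BJ)/def2-SVP in the gas phase, in electronic energy, above the complex of the two partners.

How far have C1-C9 and O8-C5 come at the transition state? At the transition state the two forming bonds stand, on average, at 46% of their change in bond order; under 40% counts as early and over 60% as late, so it is central; the per cent of the stretch measures something else, the place on the way. Along the path the bonds change in one stage.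

And what do C1-C9 and O8-C5 measure on the far side of the transition state? Once 74% of the stretch of the path in which the bonds change lies behind, the electronic energy at B3LYP-D3(BJ)/def2-SVP in the gas phase has come to 18.4 kcal/mol above the complex of the two partners; C1-C9 measures 2.01 Å (bond order 0.62), O8-C5 measures 1.72 Å (0.74). The path goes on beyond the point at 74% of that stretch: the energy there is still 24.8 kcal/mol above the minimum at the product end of the path. The step as a whole comes out with a reaction energy of -6.4 kcal/mol at B3LYP-D3(BJ)/def2-SVP in the gas phase, in electronic energy, between the minima at the two ends of the path. This step's reaction energy is better taken from ωB97M-V/def2-TZVP, which on the same geometries gives -15.7 kcal/mol.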